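In the reactant `C/[N:3]=[CH:5]/[O:6][c:4]1ccc(F)cn1`, a methyl group sits on N3 and one hydrogen on C5, while C4, the carbon that carries O6, is a member of a six-membered pyridine ring and stands next to the ring nitrogen. A fluorine atom occupies the ring carbon opposite C4. On the product side stands `C[N:3]([CH:5]=[O:6])[c:4]1ccc(F)cn1`, an isomer of the reactant. As drawn, from left to right, this step is a Chapman rearrangement. The reactant is an aryl formimidate: a double bond joins N3 and C5, a single bond joins C5 and O6, and O6 links C5 to the ring. The product is a formamide in which N3 carries the methyl group, the formyl carbon C5 and the ring carbon C4. Along the chain from C4 through O6 and C5 to N3, the atoms of the new bond stand three bonds apart in the reactant. The bond that is new on the product side is C4-N3, and the bond that is gone is C4-O6. C5-N3 drops to a single bond, and O6-C5 rises to a double bond. Neither side carries a formal charge. Geometries, harmonic frequencies and energies are all computed at B3LYP-D3(BJ)/def2-SVP in the gas phase; a reaction energy here is the product side's energy less the reactant side's, taken between the reactant and the product, each at its lowest located minimum; in this class one molecule becomes another; 298.15 K, every species an ideal gas at 1 atm. In electronic energy the reaction energy is -23.8 kcal/mol, in free energy -22.4 kcal/mol: this step's correction comes to +1.4 kcal/mol. +0.8 kcal/mol is the entropy term by itself: with the count of molecules unchanged, translation carries over and rotation nearly so; the remaining +0.6 kcal/mol of the correction comes from zero-point energy and thermal enthalpy. Taking every class together, over 14,077 computed steps in which one molecule becomes another, none larger than 26 non-hydrogen atoms, the median correction is 0.0 kcal/mol, four in five from -1.7 kcal/mol to +2.8 kcal/mol; for any such step of a class not counted here the electronic reaction energy stands as the estimate; margin 2.8 kcal/mol. Narrowed to this class (151 counted steps) the median correction is +1.0 kcal/mol and four in five fall between +0.4 kcal/mol and +1.9 kcal/mol; this step's own correction lies inside that range. To estimate the reaction energy in free energy of a further step of this class, add 1.0 kcal/mol to its electronic reaction energy and allow 0.9 kcal/mol (how far that range reaches from its median); both margins are on the correction between the two kinds of energy, neither on the level's own error. This step by the coarser rule: -23.8 kcal/mol unchanged, against -22.4 kcal/mol from the calculation, a gap of 1.4 kcal/mol, inside that rule's margin of 2.8 kcal/mol. The class's rule on this step: -23.8 kcal/mol plus 1.0 kcal/mol gives -22.8 kcal/mol, 0.4 kcal/mol from the computed -22.4 kcal/mol, inside the class's margin of 0.9 kcal/mol; here the class's rule comes nearer.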